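How far along its path does the saddle point lie when `COC[C@H:3]([CH3:4])[O:2][CH:8]=[O:1]>>COC[CH:3]=[CH2:4].[O:2]=[CH:8][OH:1]` runs from left to right, and where does that stand among steps of its kind?

One bond has to be made, H4-O1, and two have to be broken, H4-C4 and C3-O2. The reactant is `COC[C@H:3]([CH3:4])[O:2][CH:8]=[O:1]`, a formate ester of a secondary alcohol, and it comes apart into two molecules, `C=CCOC` and `O=CO`, which are allyl methyl ether and formic acid. The step drawn here, read from left to right, is an ester pyrolysis (syn elimination of an acid from a carboxylic or carbonic ester).

Let us go through the reactant atom by atom. Take the acid part of the ester. C8 carries one hydrogen, a double bond to O1 and a single bond to O2, so it is the formyl carbon, and no carbon group sits on it. O2 joins C8 to C3, the carbon of the alcohol part. C3 is drawn as a stereocentre and bears four different things: O2, a hydrogen, the methyl group that contains C4, and a methoxymethyl group. The methylene of that methoxymethyl group sits next to C3, and the ether oxygen sits on that methylene. This whole group goes through the step untouched and reappears in allyl methyl ether.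

Now follow the atoms that do change. H4 starts as one of the three hydrogens of the methyl group on C3, and it ends on O1. With H4-C4 and C3-O2 broken, C4-C3 rises to a double bond, and C4 becomes the methylene end of the alkene. C3 keeps its hydrogen and its methoxymethyl group, and the stereocentre is gone. On the acid side, O2-C8 rises to a double bond and C8-O1 drops to a single bond. The two oxygens therefore trade roles: O2, the ester oxygen, becomes the carbonyl oxygen of formic acid, and O1, the carbonyl oxygen, becomes its hydroxyl oxygen and bears H4. The hydrogen on C8 stays where it is. At the saddle point the reacting atoms form a ring of six atoms: H4, O1, C8, O2, C3 and C4.

At B3LYP-D3(BJ)/def2-SVP in the gas phase: electronic energies, counted from the minimum at the reactant end of the path; a bond's progress is the share made of its change in Wiberg bond order between the path's two ends. The barrier comes to 39.8 kcal/mol, the reaction energy to +9.9 kcal/mol. At the saddle point H4-O1 measures 1.36 Å (bond order 0.33), H4-C4 measures 1.29 Å (bond order 0.50) and C3-O2 measures 2.13 Å (bond order 0.28). There the three forming and breaking bonds have come 53% of their way on the mean; in its class, 208 steps computed alike, the median is 53% and eight of ten lie between 50% and 55%: this step lies inside that span. Halved at the median of their reaction energies, +8.8 kcal/mol, these steps show a median of 52% at the saddle points of the less uphill half and of 53% in the other half: within a point of each other: in this class the two halves do not part; this step is of the more uphill half. Three classes, computed alike and ordered by their median reaction energies, each with that median and, behind it, the median of how far the bonds have come at its saddle points: 95 steps of the kind a 1,5-electrocyclisation of a C-vinyl azomethine ylide: -40.9 kcal/mol, 31%; 97 steps of the kind a [3,3]-sigmatropic rearrangement of an allylic imidate to an amide (the Overman type): -19.2 kcal/mol, 45%; this step's own class, 208 steps: +8.8 kcal/mol, 53%. In this step's class the bonds have come within 3 points of the class's median in eight of ten or more of the steps: so much to allow for on a next step of the class.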